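Student: What has to change, bond by bond, in `C[N+:6](=[CH2:8])[N-:9]C(=O)C(F)(F)F.N#CC[C:5]#[CH:3]>>C[N:6]1[CH2:8][CH:3]=[C:5](CC#N)[N:9]1C(=O)C(F)(F)F`?

Tutor: Begin with the bonds to be made. C8-C3 forms, between the methylene carbon of the two-nitrogen molecule and the alkyne carbon that bears a hydrogen, and N9-C5 forms, between the acylated nitrogen and the alkyne carbon that bears the cyanomethyl group. No bond is lost outright as drawn: C8-N6 drops to a single bond, and C3-C5 drops to a double bond. The step drawn here, read from left to right, is a 1,3-dipolar cycloaddition of an azomethine imine to an alkyne.

Now look at each molecule in turn. The molecule with two nitrogens has a central atom, N6, with a positive formal charge. N6 carries a methyl group, and it is joined by a double bond to C8, which has two hydrogens, and by a single bond to N9. N9 has a negative formal charge and bears a trifluoroacetyl group, attached through its carbonyl carbon. The partner is a terminal alkyne. Its end carbon, C3, has one hydrogen, while C5 carries a methylene carbon that is joined to a cyano group.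

The right side shows one molecule with no formal charges. It contains a single five-membered ring. Going round from N6, you meet C8, C3, C5 and N9, and N9 is bonded back to N6. C8 is now a ring methylene carbon, and C3 and C5 are the two alkene carbons of the ring.

The energies are electronic, in the gas phase; reaction energies are differences between the separate, relaxed molecules of the two sides; the two levels differ in how the energy is computed, not in the structures: the geometries are those of B3LYP-D3(BJ)/def2-SVP. The reaction energy of this step is -63.9 kcal/mol at B3LYP-D3(BJ)/def2-SVP, -61.7 kcal/mol at ωB97M-V/def2-TZVP, a shift of +2.2 kcal/mol. Among the 137 steps counted for this class, the shift has a median of +1.7 kcal/mol, eight of ten from +0.7 kcal/mol to +2.8 kcal/mol; this step is among those counted and lies inside that span. On a further step of the class, the estimate of the reaction energy at ωB97M-V/def2-TZVP is the value at B3LYP-D3(BJ)/def2-SVP plus 1.7 kcal/mol; 1.1 kcal/mol is the margin (how far that span reaches from its median); it is the shift's spread that the margin measures: how near either level comes to the true value is another matter. For this step the rule yields -63.9 kcal/mol plus 1.7 kcal/mol, that is -62.2 kcal/mol; the calculation at ωB97M-V/def2-TZVP has -61.7 kcal/mol, 0.5 kcal/mol away, inside the margin.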